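In `Fc1cc(F)cc([C@@H:5]2[CH:1]=[C:4](C(F)(F)F)[O:2]2)c1`, C5 is the saturated ring carbon and a stereocentre as drawn. It carries one hydrogen and a phenyl ring with two fluorine atoms, each meta to the point where the phenyl ring joins C5. Its two neighbours inside the ring are O2 and C1. C1 bears one hydrogen and is joined to C4 by the ring's double bond. C4 carries a trifluoromethyl group, whose three fluorine atoms are the only other halogens in the molecule, and it is bonded to O2. O2 bears no group of its own and bridges C4 and C5. The ring has four atoms, three carbons and one oxygen.

The reaction opens this ring at a single place: O2-C5 breaks. C4-C1 drops to a single bond, while O2-C4 rises to a double bond and C1-C5 rises to a double bond. The stereocentre at C5 is gone in the product, `Fc1cc(F)cc(/[CH:5]=[CH:1]/[C:4](C(F)(F)F)=[O:2])c1`, an open-chain ketone. O2 is now the carbonyl oxygen on C4, and C1 and C5 are the two carbons of a new alkene, drawn trans, each with one hydrogen.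

Of this reaction's class 54 reactions are computed by us and summarised on a card (the numbers of one class's reactions, counted together); each is, as drawn, a four-electron ring opening of a 2H-oxete; they all start from a 2H-oxete with a group at position 2, the saturated carbon, a 3-methyl or 4-methyl-2H-oxete with a group at position 2, a 2-methyl-2H-oxete with a group at position 3 or 4, or a 2H-oxete with a trifluoromethyl group at position 4 and a group at position 2; for each the path counted is the one that forms the new stereogenic double bond in the (E) form. All energies here are electronic, at ωB97M-V/def2-TZVP//B3LYP-D3(BJ)/def2-SVP in the gas phase, and a barrier is measured from the minimum at the reactant end of the path. The card's barriers have a median of 21.2 kcal/mol; eight of ten lie between 15.2 kcal/mol and 27.5 kcal/mol. Tried on its own members, each left out in turn, the median of the others misses the calculated barrier by 3.9 kcal/mol on the mean; 31% of these estimates lie within two kcal/mol. For this reaction, left out of the count, the card says 21.3 kcal/mol. The barrier that the calculation finds for this reaction is 21.0 kcal/mol. Of the card's barriers eight in ten fill a range, and this one lies inside it. The estimate missed by 0.3 kcal/mol, too high; that is smaller than the card's mean error of 3.9 kcal/mol. At the saddle point, O2-C5: between 1.96 Å and 2.01 Å in eight of ten of the card's reactions, 1.98 Å by the card's estimate, 1.99 Å in the calculation.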